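The benzyl member: `O=[C:6]1[O:7][CH2:3][CH:2]=[CH:1][C@@H:5]1Cc1ccccc1>>O=[C:6]=[O:7].c1ccc(C/[CH:5]=[CH:1]/[CH:2]=[CH2:3])cc1`

The oxazol-2-yl member: `O=[C:6]1[O:7][CH2:3][CH:2]=[CH:1][C@@H:5]1c1ncco1>>O=[C:6]=[O:7].c1coc(/[CH:5]=[CH:1]/[CH:2]=[CH2:3])n1`

As drawn, from left to right, either reaction is a retro-hetero-Diels-Alder loss of carbon dioxide from a 3,6-dihydro-2-pyranone to a diene.

In both reactions the starting molecule is a six-membered cyclic ester, its ring running C6, O7, C3, C2, C1, C5 and back to C6. C6 carries the carbonyl oxygen, C1 and C2 share the ring's double bond, C3 is a methylene, and C5 is a stereocentre bearing one hydrogen and the varied group. The same two ring bonds break in both members: C5-C6 and C3-O7. No bond forms between atoms that were apart in the reactant. Of the bonds that remain, C5-C1 rises to a double bond, C2-C3 rises to a double bond, O7-C6 rises to a double bond, and C1-C2 drops to a single bond. The one change between the reactions is the group on C5, an atom of the breaking bond C5-C6. In the benzyl member that group is a methylene carrying a phenyl ring; in the oxazol-2-yl member it is an oxazole ring, joined to C5 through its carbon between nitrogen and oxygen. The products are carbon dioxide, holding C6 and O7, and a diene running C3, C2, C1, C5, with the group at its C5 end.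

Either member's barrier starts from the reactant at its lowest located minimum; the geometries come from B3LYP-D3(BJ)/def2-SVP for both levels; every barrier below is an electronic energy in the gas phase; no lower barrier is named where the two lie within 1.0 kcal/mol.

At B3LYP-D3(BJ)/def2-SVP one finds a barrier of 39.0 kcal/mol for the benzyl member and of 35.3 kcal/mol for the oxazol-2-yl member; the oxazol-2-yl member's is the lower by 3.7 kcal/mol.

The benzyl member comes to a barrier of 44.4 kcal/mol at ωB97M-V/def2-TZVP, the oxazol-2-yl member to one of 41.4 kcal/mol: the oxazol-2-yl member has the lower one, by 3.0 kcal/mol.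

Between B3LYP-D3(BJ)/def2-SVP and ωB97M-V/def2-TZVP the two barriers move by +5.4 kcal/mol (the benzyl member) and +6.1 kcal/mol (the oxazol-2-yl member); the gap between the two, counted as the oxazol-2-yl member's barrier less the benzyl member's, changes from -3.7 kcal/mol to -3.0 kcal/mol, by 0.7 kcal/mol.

Across 387 counted pairs of 306 reactions in this class, a single barrier moves by a median of 5.7 kcal/mol, the gap of a pair by a median of 0.6 kcal/mol, signs left aside; eight of ten gaps keep within 1.3 kcal/mol; where the gap is called at B3LYP-D3(BJ)/def2-SVP, in 267 pairs, the order holds at ωB97M-V/def2-TZVP in 226, turns in none and is too close to call in 41; the count holds this pair too.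

Where a further pair of the class comes in, the gap at ωB97M-V/def2-TZVP is usually found within 1.3 kcal/mol of the gap at B3LYP-D3(BJ)/def2-SVP; the barriers themselves move at least twice as far: 5.7 kcal/mol in the median against 0.6 kcal/mol; what is counted is how the change of level carries through a pair, not the error of either level.

For this pair the gap's move is 0.7 kcal/mol: within the 1.3 kcal/mol of eight in ten; the oxazol-2-yl member has the lower barrier at B3LYP-D3(BJ)/def2-SVP and at ωB97M-V/def2-TZVP alike: the order holds.

How often such an estimate holds was counted on some computed cases of the class; for further cases it may hold less often.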